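The ethyl member: `CC[N:5]=[N+:3]=[N-:9].CC(=O)[C:1](C)=[CH2:2]>>CC[N:5]1[N:3]=[N:9][CH2:2][C@:1]1(C)C(C)=O`

The methoxymethyl member: `COC[N:5]=[N+:3]=[N-:9].CC(=O)[C:1](C)=[CH2:2]>>COC[N:5]1[N:3]=[N:9][CH2:2][C@:1]1(C)C(C)=O`

One class holds both reactions shown: taken from left to right as drawn, either one is a 1,3-dipolar cycloaddition of an azide to an alkene.

Both reactions use the same alkene, drawn with a methyl group and an acetyl group on C1 and a methylene end at C2, and both use an azide, a chain of three nitrogens running N5, N3, N9. The left-hand side of each reaction holds these two separate molecules. The right-hand side holds one molecule, with a five-membered ring made of N5, N3, N9, C2 and C1. The right-hand side has two bonds that the left-hand side lacks: N5-C1 forms and N9-C2 forms. C1-C2, drawn double on the left, drops to a single bond in the ring, and N5-N3 drops to a single bond too. The plus charge on N3 and the minus charge on N9 are gone from the right-hand drawing.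

One group separates the two members. The ethyl member has an ethyl group on N5, and the methoxymethyl member has a methoxymethyl group on N5. On the left-hand side the group sits on the azide end, and on the right-hand side it sits on the ring nitrogen bonded to C1: in both cases directly on an atom whose bonds change. In the methoxymethyl group a methylene carbon is bonded to N5, and the oxygen is bonded to that carbon.

Two reaction energies within 1.0 kcal/mol of each other are too close to call; otherwise the more negative one is named as the lower; neither the kind of energy nor the medium changes: each number is an electronic reaction energy in the gas phase; structures are not part of the comparison: reactants and products are those optimised at B3LYP-D3(BJ)/def2-SVP for both levels; right-hand side less left-hand side, taken between the separate, relaxed molecules of the two sides: that is either member's reaction energy.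

Taken at B3LYP-D3(BJ)/def2-SVP, the reaction energy is -26.0 kcal/mol in the ethyl member's case and -27.7 kcal/mol in the methoxymethyl member's; the two differ by 1.7 kcal/mol, with the methoxymethyl member the lower.

At B3LYP-D3(BJ)/def2-TZVP the reaction energy of the ethyl member is -18.8 kcal/mol and that of the methoxymethyl member -19.7 kcal/mol: too close to call, the difference being 0.9 kcal/mol.

The difference, the methoxymethyl member's reaction energy less the ethyl member's, is what a formal exchange would cost or give: the methoxymethyl member's reaction forwards together with the ethyl member's backwards.

The ethyl member's reaction energy shifts by +7.2 kcal/mol between B3LYP-D3(BJ)/def2-SVP and B3LYP-D3(BJ)/def2-TZVP; the methoxymethyl member's shifts by +8.0 kcal/mol: the difference goes from -1.7 kcal/mol to -0.9 kcal/mol, a change of 0.8 kcal/mol.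

In this class, where 490 pairs of 505 reactions are counted, this change of level shifts a reaction energy by 6.8 kcal/mol and the difference within a pair by 0.4 kcal/mol, median sizes; in eight pairs out of ten the difference changes by at most 0.9 kcal/mol; a lower member can be named at B3LYP-D3(BJ)/def2-SVP in 350 pairs: at B3LYP-D3(BJ)/def2-TZVP the same member is lower in 299, the other in 1, and the call is too close in 50; this pair was itself counted.

On a further pair from this class, estimate the difference at B3LYP-D3(BJ)/def2-TZVP by the one at B3LYP-D3(BJ)/def2-SVP; eight times out of ten the two lie within 0.9 kcal/mol; of the 350 ranked pairs the ranking survives in 299; for a single reaction energy the median shift is 6.8 kcal/mol, two times the difference's 0.4 kcal/mol or more; agreement between the two settings is counted; the accuracy of either level is a separate matter.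

Held against that rule, this pair's difference changes by 0.8 kcal/mol, within the rule's 0.9 kcal/mol; the ranking that can be given at B3LYP-D3(BJ)/def2-SVP, with the methoxymethyl member lower, is too close to call at B3LYP-D3(BJ)/def2-TZVP.

How often such an estimate holds was counted on some computed cases of the class; for further cases it may hold less often.

B3LYP-D3(BJ)/def2-TZVP puts the reaction energies too high: on the same geometries ωB97M-V/def2-TZVP gives -29.4 kcal/mol for the ethyl member and -29.9 kcal/mol for the methoxymethyl member.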